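In `C/[CH:8]=[CH:2]\C1OCCO1` the two carbons of the double bond carry different groups. C8 bears a methyl group and one hydrogen. C2 bears one hydrogen and a dioxolane ring, attached through the ring carbon that stands between the two ring oxygens. The methyl group and the dioxolane ring are drawn cis across the double bond. The partner is nitrous oxide, `[N-:4]=[N+:3]=[O:7]`, a chain of three atoms: N4 at one end with a formal negative charge, N3 in the centre with a formal positive charge, and O7 at the other end.

Which end of the chain goes to which carbon? Each end can reach either carbon, and that gives two paths from the same pair of molecules. Path 2 is drawn as `[N-:4]=[N+:3]=[O:7].C/[CH:8]=[CH:2]\C1OCCO1>>C[C@H:8]1[N:4]=[N:3][O:7][C@H:2]1C1OCCO1`: O7-C2 and N4-C8 form, and the product is `C[C@H]1N=NO[C@H]1C1OCCO1`. Path 1 is drawn as `[N-:4]=[N+:3]=[O:7].C/[CH:8]=[CH:2]\C1OCCO1>>C[C@H:8]1[O:7][N:3]=[N:4][C@H:2]1C1OCCO1`: O7-C8 and N4-C2 form, and the product is `C[C@H:8]1[O:7][N:3]=[N:4][C@H:2]1C1OCCO1`. Each product holds a five-membered ring with N3 and N4 joined by a double bond. On both paths C2-C8 drops to a single bond, and so does O7-N3. The two products differ in one respect: the ring oxygen sits on the carbon with the dioxolane ring in the product of path 2, and on the carbon with the methyl group in the product of path 1.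

The forecaster reasoned that nitrous oxide was an electron-poor dipole and that the filled pi orbital of the alkene would feed its empty orbital. It reasoned that the larger lobe of that orbital lay on N4 and that the bond to N4 would lead. The forecaster reasoned that positive character would then build on the alkene carbon not yet bonded to N4. The forecaster thought that the methyl group would push pi density toward C2 and would tolerate positive character at C8. It thought that the oxygens of the dioxolane ring would withdraw density and would destabilise positive character at C2. It argued that path 1 would set the leading bond at C2 and the positive character at C8. It argued that path 2 would reverse this arrangement. The forecaster expected that path 1 would have the lower barrier.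

Throughout, the setting, unless another is named: electronic energy, ωB97M-V/def2-TZVP//B3LYP-D3(BJ)/def2-SVP, the gas phase, with a barrier measured from the separated molecules. The blind forecast that path 1 would have the lower barrier does not hold: the barrier in electronic energy above the separated molecules at ωB97M-V/def2-TZVP//B3LYP-D3(BJ)/def2-SVP in the gas phase on path 2, 28.0 kcal/mol, and that on path 1, 27.4 kcal/mol, are about the same.

How far has each path come at its saddle point? At both transition states the reacting atoms form a ring of five atoms. Bond orders are Wiberg bond orders in the IAO basis, at B3LYP-D3(BJ)/def2-SVP. Taking path 2 now, O7-C2 has made 34% of its change in bond order at the transition state of path 2, and N4-C8 has made 44% of its change in bond order. Turning to path 1, O7-C8 has made 35% of its change in bond order at the transition state of path 1, and N4-C2 has made 43% of its change in bond order. The transition state is early in both paths. Set side by side, the two paths are about the same in the mean share of their change in bond order that the two forming bonds have made and the synchronicity, all at the transition state.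

What remains between the two paths in energy? In the calculation, the barrier in electronic energy above the separated molecules at ωB97M-V/def2-TZVP//B3LYP-D3(BJ)/def2-SVP in the gas phase of path 1 and that of path 2 lie 0.6 kcal/mol apart, which counts as about the same. On these barriers, path 1 and path 2 lie too close to name a winner.

Next come the two products of the fork. The reaction energy in electronic energy between the separate, relaxed molecules of the two sides at ωB97M-V/def2-TZVP//B3LYP-D3(BJ)/def2-SVP in the gas phase on path 2, -15.6 kcal/mol, and that on path 1, -14.8 kcal/mol, are about the same.

The barriers can also be read at the level of the geometries themselves: the barrier in electronic energy above the separated molecules at B3LYP-D3(BJ)/def2-SVP in the gas phase on path 2, 21.4 kcal/mol, and that on path 1, 20.8 kcal/mol, are about the same.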